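`CC(=O)NC[C@H]1CN(c2ccc(N3CCN(c4nnc(Cl)[c:6]([NH:4][C:5](=[O:1])[CH3:7])[cH:3]4)CC3)c(F)c2)C(=O)O1`

We start at C5-N4, the bond that joins the carbonyl carbon of an acetamide group to its nitrogen. The whole molecule goes on the board: `CC(=O)NC[C@H]1CN(c2ccc(N3CCN(c4nnc(Cl)[c:6]([NH:4][C:5](=[O:1])[CH3:7])[cH:3]4)CC3)c(F)c2)C(=O)O1`. On the carbon side of this bond sit O1 and the methyl carbon C7. On the nitrogen side sit H4 and C6. C6 belongs to a pyridazine ring, with a chlorine-bearing carbon on one flank and C3 on the other. Further along that ring, a piperazine leads through a fluorinated benzene ring to an oxazolidinone with its own acetamide side chain. We leave that far end on the board and follow the named atoms. What happens here is a rotation around the bond from carbon to nitrogen of an N-aryl amide. Everything we write down from here comes from one calculation. The structures and energies are those of OrbMol v2, a neural network potential. What does the drawing leave open? Which atoms change sides as the acetyl group turns, and how do they pass each other at the top? Does C5-N4 stretch on the way up? Does N4 stay flat, or does it fold into a pyramid? Does the pyridazine ring tilt about C6-N4 as well? How much energy does the climb take, and does the turn end higher than it began?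

We take the bookkeeping of the turn first. C6 and H4 trade places: C6 is on the side of O1 in the form it leaves, H4 in the form it reaches. At the saddle point the dihedral angle O1-C5-N4-H4 comes to 73°; it is about 180° in the form it leaves and about 10° in the form it reaches. The dihedral angle O1-C5-N4-C6 reads -69° at the saddle point, against about 0° in the form it leaves and about 180° in the form it reaches. At the saddle point C6 and H4 straddle the carbonyl plane and lean toward O1. Now we read the turning bond itself. In the form it leaves C5-N4 is 1.38 Å, at the transition state 1.45 Å, in the form it reaches 1.39 Å. At the transition state the total of the bond angles around N4 comes to about 350°; it is 360° in the form it leaves and 359° in the form it reaches. We check the neighbouring bond on the carbonyl carbon. C5-C7 runs from 1.51 Å in the form it leaves to 1.50 Å at the transition state and to 1.51 Å in the form it reaches. The potential imitates ωB97M-V with def2-TZVPD. The tilt about C6-N4, counted from flat, goes from about 0° in the form it leaves to about 20° in the transition state and to about 35° in the form it reaches. Gas-phase electronic energy is meant, counted from the starting minimum. The turn takes a climb of 15.9 kcal/mol to the saddle point. The path started from a single initial conformer. The step ends 5.0 kcal/mol above its start. We also write down a return barrier of 10.9 kcal/mol. Only one of the two ways over the top was followed.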